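Which bonds change in `CC(C)/[CH:1]=[S+:3]/[O-:7].C[C:4]#[C:8]C(F)F>>CC(C)[C@H:1]1[S:3][O:7][C:8](C(F)F)=[C:4]1C`, and how does its barrier depend on the calculation behind it?

Start with the bonds: C1-C4 and O7-C8 have to be made, while C1-S3 drops to a single bond and C4-C8 drops to a double bond. The step drawn here, read from left to right, is a 1,3-dipolar cycloaddition of a sulfine (a thiocarbonyl oxide) to an alkyne. This sulfine has two forms, and this step starts from the one with the larger group on carbon across from the oxygen; its barrier and reaction energy count from that form alone.

The sulfine `CC(C)/[CH:1]=[S+:3]/[O-:7]` is a chain of three atoms: C1, S3 and O7. C1 carries an isopropyl group and one hydrogen and is double-bonded to S3. S3 bears the formal positive charge, and O7, singly bonded to S3, bears the formal negative charge. The alkyne `C[C:4]#[C:8]C(F)F` has a triple bond between C4 and C8, with a methyl group on C4 and a difluoromethyl group on C8. The product `C[C:4]1=[C:8](C(F)F)[O:7][S:3][C@@H:1]1C(C)C` has a new ring of five atoms and no formal charges. C1 is now a stereocentre, bonded to S3, C4, the isopropyl group and hydrogen. C4 now bears C1 as well as its methyl group, and C8 bears O7 as well as its difluoromethyl group.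

The geometries come from B3LYP-D3(BJ)/def2-SVP; the barriers, electronic energies in the gas phase, count from the complex of the two partners. This step's barrier reads 21.4 kcal/mol at B3LYP/def2-SVP and 18.0 kcal/mol at B3LYP-D3(BJ)/def2-SVP, a move by -3.4 kcal/mol. For that change the class's median is -2.9 kcal/mol over 50 steps computed alike; eight of ten lie between -4.0 kcal/mol and -1.4 kcal/mol; this step lies inside that span. A next step of this class computed alike: its barrier at B3LYP/def2-SVP plus the class's median, give or take 1.5 kcal/mol, is what to expect at B3LYP-D3(BJ)/def2-SVP: it held in eight of ten or more of these steps. If nothing is added, this step's barrier at B3LYP/def2-SVP is 3.4 kcal/mol off the one at B3LYP-D3(BJ)/def2-SVP; the class's median added gives a sum of 18.5 kcal/mol, 0.5 kcal/mol away: within the allowance. This step is one of the 50 steps counted.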